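Which bonds have to be made and which broken when these two molecules react, `CC(=O)[N-:3][N+:1](C)=[CH2:6].FC(F)(F)[C:5]#[CH:4]>>CC(=O)[N:3]1[N:1](C)[CH2:6][C:5](C(F)(F)F)=[CH:4]1`?

Two bonds have to be made, C6-C5 and N3-C4. Two others stay in place as bonds, C6-N1 and C5-C4, a double bond and a triple bond on the left of the arrow. The step drawn here, read from left to right, is a 1,3-dipolar cycloaddition of an azomethine imine to an alkyne.

Start with the molecule that carries the formal charges, `CC(=O)[N-:3][N+:1](C)=[CH2:6]`. Its reacting part is a chain of three atoms, N3, N1 and C6. N3 holds a formal negative charge and bears an acetyl group. N1 holds a formal positive charge and bears a methyl group; it has a single bond to N3 and a double bond to C6. C6 is a methylene end with two hydrogens. The two ends of this chain, N3 and C6, take up the new bonds, and N1 in the middle takes up none.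

The other molecule, `FC(F)(F)[C:5]#[CH:4]`, is an alkyne. C4 is its terminal carbon and bears one hydrogen, and C5 bears the trifluoromethyl group. The drawing pairs the ends: C6 joins C5, the carbon with the trifluoromethyl group, and N3 joins C4, the carbon with the hydrogen. C6-N1 drops to a single bond, and C5-C4 is a double bond on the right of the arrow.

The product, `CC(=O)[N:3]1[N:1](C)[CH2:6][C:5](C(F)(F)F)=[CH:4]1`, is a neutral five-membered ring of N3, N1, C6, C5 and C4, with C6-C5 and N3-C4 as its new bonds. Both formal charges are gone. N3 now carries the acetyl group and C4, and C6 is a ring methylene bonded to C5.

Counted from the separated molecules; in this class two molecules meet at the saddle point; all at B3LYP-D3(BJ)/def2-SVP, geometries and harmonic frequencies too, as ideal gases at 298.15 K and 1 atm each. The Gibbs free energy of activation is the electronic barrier plus the changes in zero-point energy and thermal enthalpy, plus the entropy term, which is minus the temperature times the change in entropy. This reaction's barrier: 2.0 kcal/mol in electronic energy, 14.9 kcal/mol in free energy; the correction is +12.9 kcal/mol. Two molecules become one unit at the saddle point, so free motion turns into vibration: the entropy term alone comes to +12.2 kcal/mol. 54 reactions counted for the class: a median correction of +13.2 kcal/mol, four in five between +11.7 kcal/mol and +15.0 kcal/mol; here it lies inside that range. For a further reaction of the class: its electronic barrier plus 13.2 kcal/mol, margin 1.8 kcal/mol: enough in at least four of five counted reactions. 2.0 kcal/mol plus 13.2 kcal/mol makes 15.2 kcal/mol; computed: 14.9 kcal/mol; the gap, 0.3 kcal/mol, lies inside the margin.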